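A: Start from `C[S:6][O:5][C:8]1([C:4]#[C:9]C(F)(F)F)CCCC1` and `C[S:6][O:5][C:8]1([C:4]#[C:9]c2ccco2)CCCC1`. Sulfur S6 carries a methyl group and is joined to O5. O5 sits on C8, a carbon of a five-membered ring, and C8 also bears the alkyne carbon C4. C4 is triple-bonded to C9.

B: And the difference between the two molecules?

A: It stands on C9: a trifluoromethyl group in one, a 2-furyl group in the other.

B: What has to happen to them?

A: The drawing says it: `C[S:6][O:5][C:8]1([C:4]#[C:9]C(F)(F)F)CCCC1>>C[S@:6](=[O:5])[C:9](C(F)(F)F)=[C:4]=[C:8]1CCCC1`. C9-S6 forms and C8-O5 breaks, while C4-C8 and O5-S6 each rise to a double bond and C4-C9 drops to a double bond. C9, C4 and C8 end as an allene. The varied group therefore sits on an atom that gains a bond.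

B: What would one expect from the structures alone?

A: The forecaster reasoned that the trifluoromethyl group would pull density out of the triple bond and make C9 a better acceptor for the incoming sulfur. It reasoned that the 2-furyl ring would enrich C9 and make the approach of the sulfur lone pair less favourable. It also thought that conjugation with the triple bond would stabilize the furyl reactant. The forecaster expected the trifluoromethyl member to have the lower barrier, and it guessed a figure for the gap. Unless something else is named, barriers are counted from the minimum at the reactant end of the path and given in electronic energy, in the gas phase, at ωB97M-V/def2-TZVP//B3LYP-D3(BJ)/def2-SVP. The blind forecast that the trifluoromethyl member would have the lower barrier holds: the barrier in electronic energy above the minimum at the reactant end of the path at ωB97M-V/def2-TZVP//B3LYP-D3(BJ)/def2-SVP in the gas phase for the trifluoromethyl member, 17.6 kcal/mol, is lower than that for the 2-furyl member, 22.0 kcal/mol. As for the size of the gap, the blind forecast of 3.0 kcal/mol for the gap by which the trifluoromethyl member would lie below the other, both barriers taken in electronic energy above the minimum at the reactant end of the path at ωB97M-V/def2-TZVP//B3LYP-D3(BJ)/def2-SVP in the gas phase, came out 1.4 kcal/mol too small, which counts as a hit.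

B: Set member against member for me.

A: The barrier in electronic energy above the minimum at the reactant end of the path at ωB97M-V/def2-TZVP//B3LYP-D3(BJ)/def2-SVP in the gas phase of the 2-furyl member lies 4.4 kcal/mol above that of the trifluoromethyl member.

B: And with the method used for the geometries?

A: There the trifluoromethyl member has a 17.5 kcal/mol barrier in electronic energy above the minimum at the reactant end of the path at B3LYP-D3(BJ)/def2-SVP in the gas phase for the trifluoromethyl member. The 2-furyl member shows an 18.4 kcal/mol barrier in electronic energy above the minimum at the reactant end of the path at B3LYP-D3(BJ)/def2-SVP in the gas phase for the 2-furyl member.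

B: Now the transition states. Which atoms make up the ring?

A: Five atoms in both members: C4, C8, O5, S6 and C9. The bond orders are of Wiberg's kind, in the IAO basis, at B3LYP-D3(BJ)/def2-SVP. Start with C9-S6, the bond at the carbon that bears the varied group. C9-S6 at the transition state of the 2-furyl member, 2.48 Å, is longer than that bond at the transition state of the trifluoromethyl member, 2.28 Å. In terms of bond order, the share of its change in bond order that C9-S6 has made at the transition state of the 2-furyl member, 36%, is smaller than that at the transition state of the trifluoromethyl member, 50%.

B: And C8-O5, the bond that breaks?

A: C8-O5 at the transition state of the trifluoromethyl member, 1.77 Å, is shorter than that bond at the transition state of the 2-furyl member, 1.99 Å. Its bond order tells this: the share of its change in bond order that C8-O5 has made at the transition state of the 2-furyl member, 58%, is larger than that at the transition state of the trifluoromethyl member, 40%.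

B: Where on the path does the saddle point sit?

A: The transition state is central in both members.

B: And where does the step end?

A: At the allene, the reaction energy in electronic energy between the minima at the two ends of the path at ωB97M-V/def2-TZVP//B3LYP-D3(BJ)/def2-SVP in the gas phase for the 2-furyl member, -0.8 kcal/mol, is higher than that for the trifluoromethyl member, -5.4 kcal/mol.

B: Does the barrier go along with the C9-S6 distance at the transition state?

A: In this pair the lower barrier in electronic energy above the minimum at the reactant end of the path at ωB97M-V/def2-TZVP//B3LYP-D3(BJ)/def2-SVP in the gas phase goes with the shorter C9-S6 distance at the transition state.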